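Take the structure as drawn: `Cc1c(Nc2c[s:5][c:7]([NH:4][C:1](=[O:2])[CH2:6]Cl)c2C#N)c(=O)n(-c2ccccc2)n1C`. You asked what moves in it, and the answer sits at the far end, a walk away. Behind both geometries and energies stands the neural network potential OrbMol v2. Start at the phenyl ring, which sits on a nitrogen of a pyrazolone ring. That ring carries a methyl group on its other nitrogen, a methyl group on the carbon beside that nitrogen, and a carbonyl group beside the phenyl-bearing nitrogen. Its remaining carbon holds an amine bridge, with one hydrogen on the bridging nitrogen, leading to a thiophene ring. Walk around the thiophene, past the carbon with its hydrogen and past S5, and you reach C7, which has S5 on one side and the nitrile-bearing carbon on the other. C7 holds N4. N4 carries H4 and C1, and C1 carries O2 and C6, with a chlorine on C6. What happens here is a turn around the carbon-nitrogen bond in an N-aryl amide. The drawing leaves several things open. Which group faces O2 at each end of the path? Does C1-N4 keep its length on the way over? Do the bonds at N4 stay in one plane? Do the thiophene ring and the chloromethyl group hold still? In the first minimum C7 stands on the side of O2, and in the second minimum H4 does. Now look at the saddle point between those forms. At the transition state both groups on N4 lean toward O2, one on each face of the carbonyl plane. The torsion O2-C1-N4-H4 reads 70° at the transition state, against about 180° in the first minimum and about -5° in the second minimum. The torsion O2-C1-N4-C7 is about -5° in the first minimum, -65° at the saddle point and about 170° in the second minimum. In the first minimum C1-N4 is 1.37 Å, at the transition state 1.45 Å, in the second minimum 1.38 Å. The sum of the three bond angles at N4 goes from 360° in the first minimum to about 345° at the saddle point and to 360° in the second minimum. At the transition state C1-O2 reads 1.19 Å; it is 1.21 Å in the first minimum and 1.21 Å in the second minimum. The departure from flat about C7-N4 is about 0° in the first minimum, about 35° at the saddle point and about 65° in the second minimum. A turn about C7-N4 comes with the motion. The group joined through C1-C6 turns as well. OrbMol v2 was built to copy ωB97M-V with def2-TZVPD. Now the energies: how far up is the saddle point, and where does the path end? Numbers mean gas-phase electronic energy, counted from the starting form, if nothing else is said. The second minimum sits 1.4 kcal/mol above the first in electronic energy. The rotation takes a climb of 16.3 kcal/mol in electronic energy to the saddle point and faces a barrier of 15.7 kcal/mol in free energy (298 K, one atmosphere, Grimme's treatment of low modes). The barrier belongs to one initial conformer. The molecule then meets a barrier of 14.9 kcal/mol in electronic energy for the way back. In free energy at 298 K the end lies at 1.7 kcal/mol against the start. Only one of the two paths over the top was calculated.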